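What sits on the atoms that react? On the left of `C/[CH:9]=[CH:5]/[CH2:4][O:2]/[CH:8]=[CH:6]/c1ccccn1>>C[C@@H:9]([CH:5]=[CH2:4])[C@H:6](c1ccccn1)[CH:8]=[O:2]`, C9 carries a methyl group and is doubly bonded to C5, and C5 is joined to the methylene carbon C4. C4 is bonded to the ether oxygen O2. On the far side of O2 stands C8, doubly bonded to C6, and C6 carries an aryl ring of five carbons and one nitrogen, attached through the ring carbon next to the nitrogen. Both carbon-carbon double bonds are drawn trans.

How are these atoms connected? Read along the chain, they run C9, C5, C4, O2, C8, C6: six atoms in a row, with a double bond at each end. The methyl group stands on one terminal carbon, C9, and the nitrogen ring stands on the other, C6.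

Which bonds change? C6-C9 forms and joins the two ends of the chain. O2-C4 breaks, and O2 stays on C8. C8-O2 rises to a double bond, the carbonyl of an aldehyde. C4-C5 rises to a double bond, a vinyl group with C4 as its methylene end. C6-C8 drops to a single bond, and C5-C9 drops to a single bond. The six changes belong to one reaction step.

What does the product hold? In `[CH2:4]=[CH:5][C@H:9](C)[C@@H:6]([CH:8]=[O:2])c1ccccn1`, C6 bears a hydrogen, the nitrogen ring, the aldehyde carbon C8 and the new neighbour C9. C9 bears a hydrogen, the methyl group, the vinyl group and C6. Each of these two carbons thus has four different groups, and both configurations are drawn as defined.

What shape does the saddle point take? At the transition state the reacting atoms form a ring of six atoms, and that ring is a boat.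

How high is the barrier to it? Energies are electronic, at B3LYP-D3(BJ)/def2-SVP; the barrier is counted from the minimum at the reactant end of the path; each number in a solvent rests on single points at the gas-phase geometries and is set against the gas phase; 0.5 kcal/mol or less counts as about the same. The calculation finds a barrier of 28.3 kcal/mol in the gas phase for this step. In the conductor-like model acetonitrile lowers the barrier by 1.8 kcal/mol and toluene lowers it by 0.9 kcal/mol. In SMD acetonitrile lowers the barrier by 1.0 kcal/mol and toluene lowers it by 0.2 kcal/mol: the second counts as about the same as in the gas phase. For acetonitrile SMD leaves the barrier 0.8 kcal/mol above the conductor-like model's, the larger of the two gaps between the models.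

And the charge on the reacting atoms? By charge is meant the IAO charge. The labelled atoms are, as drawn, O2, C4, C5, C6, C8 and C9, the six atoms of the chain: at them C6-C9 forms, O2-C4 breaks, C8-O2 and C4-C5 rise to double bonds, and C6-C8 and C5-C9 drop to single bonds. Signs aside, the labelled atoms bear 0.18 e more charge at the transition state than at the reactant end of the path. Take 100 steps computed alike whose labelled atoms bear over 0.10 e more charge, signs aside, at the transition state: acetonitrile in the conductor-like model lowers the barrier in 64 of them, leaves it about the same in 20 and raises it in 16; this step is among the 64 with the lower barrier; in SMD acetonitrile lowers this step's barrier.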